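`C[C:5]#[C:2][C@@H:4](c1c(F)c(F)c(F)c(F)c1F)[O:6][S:8]C`

Let us start with the left-hand side of the board. C4 carries one hydrogen, a phenyl ring with five fluorine atoms, and O6. It is also bonded to C2, one end of a triple bond whose other end, C5, bears a methyl group. O6 is joined to S8, and S8 bears a second methyl group. Here is the whole change as drawn: `C[C:5]#[C:2][C@@H:4](c1c(F)c(F)c(F)c(F)c1F)[O:6][S:8]C>>C[C:5](=[C:2]=[CH:4]c1c(F)c(F)c(F)c(F)c1F)[S@:8](C)=[O:6]`.

Reading across the arrow, C5-S8 forms and C4-O6 breaks. C2-C4 rises to a double bond, O6-S8 rises to a double bond, and C5-C2 drops to a double bond. The step drawn here, read from left to right, is a [2,3]-sigmatropic rearrangement of a propargylic sulfenate to an allenyl sulfoxide. At the transition state the reacting atoms C5, C2, C4, O6 and S8 form a ring of five atoms.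

Now, what do we mean by the barrier of this one saddle point? How high is it, where does the count begin, and what happens to the number when we change the level or the medium? We take these in turn. Here the level is ωB97M-V/def2-TZVP//B3LYP-D3(BJ)/def2-SVP in the gas phase, energies are told in electronic energy and a barrier is measured from the reactant at its lowest located minimum, save where something else is named. Onto the board goes a barrier of 21.3 kcal/mol at ωB97M-V/def2-TZVP//B3LYP-D3(BJ)/def2-SVP in the gas phase, in electronic energy, above the reactant at its lowest located minimum.

Where else can the count begin? The path from the saddle point ends on a minimum at the reactant end, and that minimum is a starting point of its own. Counting from there, we write a barrier of 21.2 kcal/mol at ωB97M-V/def2-TZVP//B3LYP-D3(BJ)/def2-SVP in the gas phase, in electronic energy, above the minimum at the reactant end of the path.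

Next we keep the geometries and change the level. The barrier in electronic energy above the reactant at its lowest located minimum in the gas phase, always with the saddle point and the minima on both sides as optimised at B3LYP-D3(BJ)/def2-SVP, comes to 15.3 kcal/mol at B3LYP-D3(BJ)/def2-SVP, 25.6 kcal/mol at M06-2X/6-31G(d), 22.9 kcal/mol at ωB97X-D/6-311+G(d,p), 20.1 kcal/mol at ωB97X-D/def2-TZVP and 21.3 kcal/mol at ωB97M-V/def2-TZVP. Each of these can be set against the level of the geometry itself. In electronic energy in the gas phase, the change from B3LYP-D3(BJ)/def2-SVP to M06-2X/6-31G(d)//B3LYP-D3(BJ)/def2-SVP raises the barrier, counted from the reactant at its lowest located minimum, by 10.3 kcal/mol. Along the same line, in electronic energy in the gas phase, the change from B3LYP-D3(BJ)/def2-SVP to ωB97X-D/6-311+G(d,p)//B3LYP-D3(BJ)/def2-SVP raises the barrier, counted from the reactant at its lowest located minimum, by 7.6 kcal/mol. And for the third comparison, in electronic energy in the gas phase, the change from B3LYP-D3(BJ)/def2-SVP to ωB97X-D/def2-TZVP//B3LYP-D3(BJ)/def2-SVP raises the barrier, counted from the reactant at its lowest located minimum, by 4.8 kcal/mol.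

What does a continuum medium do to the count? Taking acetonitrile, the barrier, counted from the reactant at its lowest located minimum, moves by 0.0 kcal/mol on the way from the gas phase into a conductor-like polarizable continuum model of acetonitrile, at B3LYP-D3(BJ)/def2-SVP, in electronic energy: the two values count as about the same. Staying with acetonitrile, the barrier, counted from the reactant at its lowest located minimum, moves by 0.3 kcal/mol on the way from the gas phase into the SMD (solvation model based on density) continuum model of acetonitrile, at B3LYP-D3(BJ)/def2-SVP, in electronic energy: the two values count as about the same. Turning to toluene, the barrier, counted from the reactant at its lowest located minimum, moves by 0.0 kcal/mol on the way from the gas phase into a conductor-like polarizable continuum model of toluene, at B3LYP-D3(BJ)/def2-SVP, in electronic energy: the two values count as about the same. Staying with toluene, the barrier, counted from the reactant at its lowest located minimum, moves by 0.2 kcal/mol on the way from the gas phase into the SMD (solvation model based on density) continuum model of toluene, at B3LYP-D3(BJ)/def2-SVP, in electronic energy: the two values count as about the same.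

Where does the step lead? We note a 2.2 kcal/mol reaction energy at B3LYP-D3(BJ)/def2-SVP in the gas phase, in electronic energy, between the minima at the two ends of the path. We also write down a -4.6 kcal/mol reaction energy at ωB97M-V/def2-TZVP//B3LYP-D3(BJ)/def2-SVP in the gas phase, in electronic energy, between the minima at the two ends of the path.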